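`C[C:2]1=[C:9](C)[NH:1][CH2:4]O1`

C2 carries a methyl group and the ring oxygen. C9 carries a methyl group and N1, N1 carries one hydrogen, and the methylene carbon C4 stands between N1 and the ring oxygen. These five atoms form one ring, with a double bond between C2 and C9. The step as drawn is `C[C:2]1=[C:9](C)[NH:1][CH2:4]O1>>[H]/[N:1]=[C:9](\C)[C:2]1(C)O[CH2:4]1`.

Which bonds change? C4-C2 forms and C4-N1 breaks. The drawn product has a three-membered ring of C2, C4 and the oxygen. N1-C9 rises to a double bond, and C2-C9 drops to a single bond.

What should such a step look like from the structures alone? The forecaster judged this shift of a saturated carbon to be awkward in geometry and disfavored electronically, and it expected a barrier to match. The forecaster reasoned that the step would give up a relaxed five-membered ring for a three-membered one; it concluded that the step should cost energy and that the transition state should sit late. The forecaster expected C4-N1 to change first, because that bond would have to lengthen before C4 could swing into range of C2. The new C4-C2 bond was expected to form only in the last part of the path, and the forecaster pictured a profile in two stages through a single transition state.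

Now the calculation. The level is B3LYP-D3(BJ)/def2-SVP in the gas phase and the energies are given in electronic energy, unless something else is named; a barrier is counted from the minimum at the reactant end of the path. The charges are IAO charges and the bond orders are of Wiberg's kind, in the IAO basis.

The atom to watch is C4, with its bonds to N1 and C2. 2% into the stretch of the path in which the bonds change, the electronic energy at B3LYP-D3(BJ)/def2-SVP in the gas phase stands at 16.0 kcal/mol above the minimum at the reactant end of the path; C4-C2 is 2.18 Å long (bond order 0.01), C4-N1 is 1.64 Å long (0.92).

Where on the path does the transition state lie? The transition state comes at 74% of the stretch of the path in which the bonds change. The blind forecast that the transition state would be late holds: the two forming and breaking bonds have made 68% of their change in bond order at the transition state, on average: by that measure (under 40% early, over 60% late) it is late; where it lies on the way, in per cent of the stretch, is another measure.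

How high is the climb? The calculation gives a barrier of 70.8 kcal/mol in electronic energy above the minimum at the reactant end of the path at ωB97M-V/def2-TZVP//B3LYP-D3(BJ)/def2-SVP in the gas phase. Beside it stands a barrier of 66.5 kcal/mol in electronic energy above the minimum at the reactant end of the path at B3LYP-D3(BJ)/def2-SVP in the gas phase. The blind forecast of 52.0 kcal/mol for the barrier in electronic energy above the minimum at the reactant end of the path at B3LYP-D3(BJ)/def2-SVP in the gas phase was 14.5 kcal/mol too low.

Do C4-N1 and C4-C2 change together or one after the other? The blind forecast that C4-N1 would change before C4-C2 along the path holds: along the path C4-C2 lags behind C4-N1. C4-N1 is half changed at 36% of the stretch of the path in which the bonds change, and C4-C2 is half changed at 72% of that stretch.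

On the profile, the blind forecast that the path would run in two stages does not hold: the path runs in one stage.

The bonds at C4 are worth reading once more. 75% into the stretch of the path in which the bonds change, the electronic energy at B3LYP-D3(BJ)/def2-SVP in the gas phase stands at 66.5 kcal/mol above the minimum at the reactant end of the path; C4-C2 is 1.99 Å long (bond order 0.53), C4-N1 is 2.53 Å long (0.18). Still, at 75% of that stretch the path is not yet at its end: the energy there lies 52.8 kcal/mol above the minimum at the product end of the path. For the step as drawn, the calculation has a reaction energy of 13.7 kcal/mol in electronic energy between the minima at the two ends of the path at B3LYP-D3(BJ)/def2-SVP in the gas phase.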